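Given `F[C:7][F:6].COC(=O)O[C:2]#[C:1]C(F)(F)F>>COC(=O)O[C:2]1=[C:1](C(F)(F)F)[C@:7]1(F)[F:6]`, which bonds have to be made and broken, and what barrier does the step carry?

The step drawn here, read from left to right, is an addition of a singlet carbene to an alkyne (a cyclopropene forms).

C7-C2 and C7-C1 have to be made, both from the one carbon of the carbene, and no bond has to be broken. The carbene `F[C:7][F:6]` consists of C7 with two fluorine atoms, one of them labelled F6, and C7 has no other substituent. The alkyne `COC(=O)O[C:2]#[C:1]C(F)(F)F` has its triple bond between C2 and C1, and its two ends carry different groups: C2 bears the oxygen atom of a methyl carbonate unit, whose carbonyl carbon also holds a methoxy group, while C1 bears a trifluoromethyl group. The product `COC(=O)O[C:2]1=[C:1](C(F)(F)F)[C:7]1(F)[F:6]` has a new three-membered carbon ring of C7, C2 and C1, in which C2-C1 is now a double bond; C7 bears its two fluorine atoms and both ring neighbours, C2 the carbonate oxygen, and C1 the trifluoromethyl group.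

B3LYP-D3(BJ)/def2-SVP, gas phase, for energies, geometries and harmonic frequencies alike; in this class two molecules meet at the saddle point, and both barriers count from the separated molecules. No vibration is ever at rest; what all of them keep at absolute zero is the zero-point energy, and its change enters the barrier. This step has an electronic barrier of 2.7 kcal/mol; with zero-point energy it stands at 3.4 kcal/mol: a correction of +0.7 kcal/mol. +0.8 kcal/mol is the median correction over 94 of the class's steps, and +0.6 kcal/mol to +0.9 kcal/mol holds four in five of them; the step told here lies inside that range. An estimate for a further step of the class: its electronic barrier and 0.8 kcal/mol on top, give or take 0.2 kcal/mol; at least four counted steps in five bear that out. Here: 3.5 kcal/mol by the sum, 3.4 kcal/mol by the calculation: 0.1 kcal/mol apart, inside the margin.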